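Reading the drawing as a synthetic chemist would, start with the methylthio case: `CC[C:2]#[N+:9][CH2-:3].CS[C:8]#[C:7]C>>CC[C:2]1=[N:9][CH2:3][C:7](C)=[C:8]1SC`. The partner `[CH2-:3][N+:9]#[C:2]CC` has an ethyl group on C2 and a bare methylene end at C3. The alkyne `C[C:7]#[C:8]SC` has a methyl group on C7 and the methylthio group on C8. The second reaction is drawn the same way, `CC[C:2]#[N+:9][CH2-:3].C[C:7]#[C:8]C(F)(F)F>>CC[C:2]1=[N:9][CH2:3][C:7](C)=[C:8]1C(F)(F)F`, with a trifluoromethyl group on C8 in place of the methylthio group. Nothing else differs between the two. The bond C2-C8 forms at C8, so the varied group stands directly on an atom that takes a new bond. The other new bond, C3-C7, forms at the neighbouring alkyne carbon. The product `CCC1=NCC(C)=C1SC` is a five-membered ring with one nitrogen in it.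

From these structures the forecaster reasoned that electrons would pass from the C3 end of the dipole into the empty orbital of the alkyne. It expected that anything lowering that orbital would help. The trifluoromethyl group on C8 should pull density out of the triple bond and leave C7 open to attack by C3. The forecaster argued that the methylthio group would do the opposite, with sulfur lone pairs pushing density toward C7. Two electron-rich partners should interact more weakly. The forecaster concluded that the trifluoromethyl member would have the lower barrier, and it guessed a size for the gap between the two.

The level is ωB97M-V/def2-TZVP//B3LYP-D3(BJ)/def2-SVP in the gas phase, the energies are given in electronic energy and a barrier is counted from the separated molecules, unless something else is named. The blind forecast that the trifluoromethyl member would have the lower barrier holds: the barrier in electronic energy above the separated molecules at ωB97M-V/def2-TZVP//B3LYP-D3(BJ)/def2-SVP in the gas phase for the methylthio member, 6.9 kcal/mol, is higher than that for the trifluoromethyl member, 3.0 kcal/mol. As for the size of the gap, the blind forecast of 4.0 kcal/mol for the gap by which the trifluoromethyl member would lie below the other, both barriers taken in electronic energy above the separated molecules at ωB97M-V/def2-TZVP//B3LYP-D3(BJ)/def2-SVP in the gas phase, came out 0.1 kcal/mol too large, which counts as a hit. Read from one member to the other, the barrier in electronic energy above the separated molecules at ωB97M-V/def2-TZVP//B3LYP-D3(BJ)/def2-SVP in the gas phase of the methylthio member lies 3.9 kcal/mol above that of the trifluoromethyl member.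

Now the two transition states, one bond at a time. Charges are IAO charges and bond orders are Wiberg bond orders in the IAO basis, at B3LYP-D3(BJ)/def2-SVP. The varied group stands on C8. The bond to look at next is C2-C8. C2-C8 at the transition state of the trifluoromethyl member, 2.43 Å, is shorter than that bond at the transition state of the methylthio member, 2.47 Å. Then comes the bond at the neighbouring carbon: C3-C7 at the transition state of the methylthio member, 2.48 Å, is shorter than that bond at the transition state of the trifluoromethyl member, 2.65 Å. Bond by bond, at the transition state of the trifluoromethyl member, C3-C7 and C2-C8 are about equally far along; likewise, C3-C7 and C2-C8 are about equally far along at the transition state of the methylthio member. For the whole step, the transition state is early in both members.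

The charges on the reacting carbons come next, starting with the carbon that holds the varied group. There, the charge on C8 at the transition state of the trifluoromethyl member, -0.15 e, is more positive than that at the transition state of the methylthio member, -0.25 e. Next door, the charge on C7 at the transition state of the trifluoromethyl member, -0.01 e, is more positive than that at the transition state of the methylthio member, -0.10 e. At the ethyl-bearing carbon, the charge on C2 at the transition state of the trifluoromethyl member, 0.06 e, and that at the transition state of the methylthio member, 0.05 e, are about the same.

The far end of the step is the ring itself, and there the reaction energy in electronic energy between the separate, relaxed molecules of the two sides at ωB97M-V/def2-TZVP//B3LYP-D3(BJ)/def2-SVP in the gas phase for the methylthio member, -96.5 kcal/mol, is higher than that for the trifluoromethyl member, -100.5 kcal/mol. The method used for the geometries gives its own pair of values: the barrier in electronic energy above the separated molecules at B3LYP-D3(BJ)/def2-SVP in the gas phase for the methylthio member, 4.1 kcal/mol, is higher than that for the trifluoromethyl member, -0.2 kcal/mol.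

Does the barrier go along with the C3-C7 distance in this pair?

In this pair the lower barrier in electronic energy above the separated molecules at ωB97M-V/def2-TZVP//B3LYP-D3(BJ)/def2-SVP in the gas phase goes with the longer C3-C7 distance at the transition state.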